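On the reacting atoms of `COC(=O)[c:9]1c(=O)o[cH:2][cH:6][cH:7]1.C[C:8](CO)=[CH2:3]>>COC(=O)[C@:9]12C(=O)O[C@H:2]([CH:6]=[CH:7]1)[CH2:3][C@:8]2(C)CO`, the drawing places the substituents plainly: C9 carries a methyl ester group and is bonded to the lactone carbonyl carbon, C2 carries one hydrogen and the ring oxygen, C8 carries a methyl group and a hydroxymethyl group, and C3 is a methylene end. The step drawn here, read from left to right, is a Diels-Alder reaction of a 2-pyrone with an alkene. The pyrone `COC(=O)[c:9]1[cH:7][cH:6][cH:2]oc1=O` is a six-membered ring of five carbons and one oxygen, and its reacting stretch of four carbons runs C9, C7, C6, C2, with one hydrogen each on C7 and C6. The alkene `[CH2:3]=[C:8](C)CO` brings its two double-bonded carbons, C8 and C3, to the two ends of that stretch. C9-C8 forms at one end and C2-C3 forms at the other. C8-C3 drops to a single bond, as do C9-C7 and C6-C2 of the pyrone, while C7-C6 rises to a double bond. New in `COC(=O)[C@:9]12[CH:7]=[CH:6][C@H:2]([CH2:3][C@:8]1(C)CO)OC2=O` is a six-membered carbocycle of C9, C7, C6, C2, C3 and C8, bridged between C9 and C2 by the lactone unit. C9 and C8 are now neighbouring quaternary carbons, and C3 is a methylene group between C8 and C2. Electronic energies in the gas phase, barriers from the separated molecules; both levels on geometries from B3LYP-D3(BJ)/def2-SVP. Between B3LYP-D3(BJ)/def2-SVP and ωB97M-V/def2-TZVP this step's barrier moves by +6.7 kcal/mol: from 9.1 kcal/mol to 15.8 kcal/mol. Of its class 180 steps are computed alike: for them that move has a median of +4.7 kcal/mol, and eight of ten lie between +3.9 kcal/mol and +6.2 kcal/mol: this step lies over the upper end of that span. Add the class's median to a barrier at B3LYP-D3(BJ)/def2-SVP: in eight of ten or more of these steps the sum lay within 1.5 kcal/mol of the barrier at ωB97M-V/def2-TZVP; on a next step of the class allow for as much. With nothing added this step's barriers at B3LYP-D3(BJ)/def2-SVP and at ωB97M-V/def2-TZVP lie 6.7 kcal/mol apart; adding the median gives 13.8 kcal/mol and leaves 2.0 kcal/mol: outside the allowance. This step is itself among the 180 steps counted.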